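How high is the barrier for this step? We turn to the drawing: `CC[C:1](c1ccc2c(c1)sc(=O)n2CCN(C)C)=[O:6].[RuH:4]<-1<-2<-3<-4<-56(<-[NH2:5]CC[N]6S(=O)(C)=O)<-[cH]6[c]5([cH]4[c]1(C)[cH]3[c]62C)C>>CC[C@H:1](c1ccc2c(c1)sc(=O)n2CCN(C)C)[OH:6].[Ru:4]<-1<-2<-3<-4<-56([N](S(=O)(C)=O)CC[NH:5]6)<-[c]6([cH]5[c]4(C)[cH]1[c]3(C)[cH]62)C`. The neural network potential OrbMol v2 produced energies and geometries. Arrows in the drawing mark atoms through which ligands lend electrons to the metal, and neighbouring carbons with arrows are held side-on as one unit. In the starting complex Ru4 carries mesitylene and a mesylated ethylenediamine. H4 sits on Ru4 as well, and H5 sits on N5, an amine nitrogen of that diamine. The partner is a ketone: C1 holds O6, an ethyl group and a benzothiazolone ring with a dimethylaminoethyl group on its nitrogen. As drawn, the step is a transfer of two hydrogens, one from ruthenium and one from nitrogen, to a carbonyl group. By the drawing, C1-H4 and O6-H5 form, and Ru4-H4 and N5-H5 break. The two drawn molecules make up one complex at the start and at the end.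

The forecaster saw the drawing, the kind of step, the method and a note on the starting form, but no number. The forecaster judged the hydride on Ru4 fairly strong, fed by the electron-rich mesitylene and its methyl donors, but only moderately so, as the sulfonyl group pulled charge away. It reasoned that the acidic N5-H5 proton reached O6 early, and that this hydrogen bond organised the start as a bound pair and lowered the barrier counted from that minimum. It judged C1 slightly less electrophilic, with the sulfur and nitrogen donors of the ring feeding the carbonyl (a mistake for the sulfur, which is meta to the ketone; only the para nitrogen can feed it by conjugation), and it counted the ethyl group as modest crowding. From these points it expected a barrier somewhat above the lowest values for this kind of step. It expected hydride transfer to lead, with the proton following in a concerted but uneven motion, and it pictured the hydride substantially across at the transition state. For the overall energy, it weighed the lost carbonyl conjugation and the change to an unsaturated amido metal against the new carbon-hydrogen and oxygen-hydrogen bonds, nitrogen-to-metal pi donation and a likely alcohol-to-amido hydrogen bond, and it reasoned that the step came out slightly uphill.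

OrbMol v2 was fitted to ωB97M-V/def2-TZVPD, and a small network trained at that level on similar steps corrected the electronic energies. Zero-point energy is missing from the electronic energies, and a hydrogen moves in this step. Barriers are counted from the starting minimum, as gas-phase electronic energy. We climb to a saddle point 19.0 kcal/mol above the start. Only one starting conformer and arrangement of the partners was followed. The end lies 8.8 kcal/mol above the start. We also note a barrier of 10.2 kcal/mol for the way back. The guess of 8.0 kcal/mol for the barrier came out 11.0 kcal/mol too low. For end minus start the forecast stood at 3.0 kcal/mol, 5.8 kcal/mol too low.

Now we write the geometry on the board. At the top of the barrier C1-H4 is 1.22 Å. On C1-H4 at the transition state the forecaster said 1.55 Å, which is 0.33 Å too long. At the top of the barrier Ru4-H4 measures 1.93 Å. The guess of 1.75 Å for Ru4-H4 at the saddle ended up 0.18 Å too short. At the top of the barrier N5-H5 comes to 1.15 Å. O6-H5 is 1.37 Å at the top of the barrier. At the top of the barrier O6-C1 reads 1.33 Å. Ru4-N5 is 2.09 Å at the top of the barrier. The angle Ru4-H4-C1 is 153° at the top of the barrier. At the top of the barrier the angle N5-H5-O6 comes to 167°. The hydride still bridges metal and carbon at the transition state, nearer to carbon, while the proton is on the move. Bond lengths at the start and the end are left out, as too few were checked. A stop on the way, at an ion pair in which only the hydride has moved, is not ruled out by this method, and it would mean a second saddle point. The remaining steps of the cycle were not calculated.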